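Notes to self on the methoxy shift in `COC(C)NN=O`. The forecaster could see the drawn structures, the list of bonds that change, the level and the medium. It saw no number of the calculation.

What the drawing says: `C[O:6][CH:7](C)[NH:1][N:8]=O>>[H]/[N:1]=[CH:7]/C.C[O:6][N:8]=O`. The methoxy oxygen O6 sits on C7, and C7 carries N1, which is bonded to the nitroso nitrogen N8. In the step O6-N8 forms, while N1-N8 breaks and C7-O6 breaks. The products are the imine `[H]/[N:1]=[CH:7]/C` and the nitrite ester `C[O:6][N:8]=O`. The four reacting atoms C7, O6, N8 and N1 close a ring of four at the transition state.

Now the forecast. The forecaster pictured a swap of two sigma bonds around that four-membered array. It reasoned that the lone pair on N1 would push toward C7 as O6 leaves, and that N8 would accept the oxygen. The forecaster thought that this polar help should offset part of the cost of a four-membered array with poor overlap, and it guessed its barrier from that balance. The forecaster assumed a release of energy, which it thought should pull the transition state toward the middle of the path. On geometry, the forecaster expected the carbon-oxygen bond to be stretched well past its normal length. The forecaster reasoned that the nitrogen-nitrogen bond would start shorter and stiffer, so it expected a smaller stretch there.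

Then the calculation, geometry to begin with. At the start it gives N1-N8 measuring 1.34 Å at the reactant end of the path and C7-O6 measuring 1.40 Å. The saddle point shows 1.98 Å for O6-N8 and 2.03 Å for N1-N8 and 2.00 Å for C7-O6 at the transition state, with a single imaginary frequency of 367i cm-1. Within that mode, C7-O6 makes up 71% of the stretching of the three forming and breaking bonds in the imaginary mode.

For the bookkeeping of bonds, charges are IAO charges and bond orders are Wiberg bond orders in the IAO basis, at B3LYP-D3(BJ)/def2-SVP. By that count, N1-N8 stands at 70% of its change in bond order at the transition state, and C7-O6 stands at 68% of its change in bond order. For the new bond, O6-N8 stands at 40% of its change in bond order. The calculation also finds that on average the three forming and breaking bonds stand at 59% of their change in bond order. As for the shape of the path, the path has a single stage.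

Energies next, and the convention for them: the level is ωB97M-V/def2-TZVP//B3LYP-D3(BJ)/def2-SVP in the gas phase and the energies are given in electronic energy, unless something else is named; a barrier is counted from the minimum at the reactant end of the path. The calculation gives a 58.7 kcal/mol barrier in electronic energy above the minimum at the reactant end of the path at ωB97M-V/def2-TZVP//B3LYP-D3(BJ)/def2-SVP in the gas phase. Across the step it gives a reaction energy of 19.0 kcal/mol in electronic energy between the minima at the two ends of the path at ωB97M-V/def2-TZVP//B3LYP-D3(BJ)/def2-SVP in the gas phase. At this level the step is uphill, so the forecaster's guess of a release of energy does not hold. A look at the other functionals: the same saddle point gives a barrier in electronic energy above the minimum at the reactant end of the path in the gas phase of 52.3 kcal/mol at B3LYP-D3(BJ)/def2-SVP, 63.4 kcal/mol at M06-2X/def2-TZVP and 58.7 kcal/mol at ωB97M-V/def2-TZVP.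

Verdicts, item by item. On the height: the blind forecast of 34.0 kcal/mol for the barrier in electronic energy above the minimum at the reactant end of the path at ωB97M-V/def2-TZVP//B3LYP-D3(BJ)/def2-SVP in the gas phase came out 24.7 kcal/mol too low. On where the saddle point lies: the blind forecast that the transition state would be central holds: this is a central transition state. On the nitrogen-nitrogen distance: the blind forecast of 1.85 Å for N1-N8 at the transition state came out 0.18 Å too short. On the carbon-oxygen distance: the forecast of 2.05 Å for C7-O6 came out 0.05 Å too long, which counts as a hit.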